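`[F:8][C:1][F:9].FC(F)(F)c1ccc([C:5]#[C:4]c2ccccc2)cc1`

C1-C5 and C1-C4: are these the bonds to make, and what has to break, in `[F:8][C:1][F:9].FC(F)(F)c1ccc([C:5]#[C:4]c2ccccc2)cc1>>FC(F)(F)c1ccc([C:5]2=[C:4](c3ccccc3)[C@@:1]2([F:8])[F:9])cc1`? As drawn, from left to right, this step is an addition of a singlet carbene to an alkyne (a cyclopropene forms).

Both bonds are absent on the left and present on the right, and both start from C1. No drawn connection between two atoms is lost outright. C5-C4 is drawn as a triple bond on the left and as a double bond on the right.

What are the two molecules on the left? One is difluorocarbene: a single carbon, C1, with two bonds, to F8 and F9, and no other neighbour. The other is a diarylalkyne. Its two alkyne carbons, C4 and C5, are bonded to each other, and each carries one aryl ring. C4 bears an unsubstituted phenyl ring. C5 bears a phenyl ring with a trifluoromethyl group in the para position.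

What stands on the right? There is one molecule, and it holds every atom of the two on the left. It contains one three-membered ring, the cyclopropene.

Which atoms make up that ring, and what does each carry? Its members are C1, C4 and C5. C1 has four neighbours: F8, F9, C4 and C5. It is the one ring atom with no multiple bond. C4 has three neighbours: C5, C1 and the phenyl ring. C5 has three as well: C4, C1 and the ring with the trifluoromethyl group. Neither side shows a formal charge.

A reaction energy is the difference between the separate, relaxed molecules of the two sides; the geometries come from B3LYP-D3(BJ)/def2-SVP and stay the same at both levels; electronic energies in the gas phase are used throughout. At B3LYP-D3(BJ)/def2-SVP this step's reaction energy is -57.1 kcal/mol; at ωB97M-V/def2-TZVP it is -51.3 kcal/mol; the shift is +5.8 kcal/mol. For this class (239 counted steps), the shift has a median of +6.1 kcal/mol, eight of ten from +5.0 kcal/mol to +7.3 kcal/mol; this step is among those counted and lies inside that span. Given a further step of the class, its reaction energy at B3LYP-D3(BJ)/def2-SVP plus 6.1 kcal/mol stands for the one at ωB97M-V/def2-TZVP, with a margin of 1.2 kcal/mol, as far as that span reaches from the median; what the margin covers is the shift's spread among the counted steps, not the error of either level. Applied to this step, the rule turns -57.1 kcal/mol into -51.0 kcal/mol (plus 6.1 kcal/mol); at ωB97M-V/def2-TZVP the calculation gives -51.3 kcal/mol, a gap of 0.3 kcal/mol, inside the margin.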